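I start with the bonds to be made in `CO[c:2]1o[cH:7][cH:1][cH:3]1.Fc1ccc(C[CH:8]=[O:6])cc1>>CO[C@:2]12O[C@H:7]([CH:1]=[CH:3]1)[C@@H:8](Cc1ccc(F)cc1)[O:6]2`: C7-C8 and C2-O6 form. No bond breaks as drawn. C8-O6 drops to a single bond, C7-C1 drops to a single bond, C3-C2 drops to a single bond, and C1-C3 rises to a double bond. C2 carries the methoxy group. C7 is the other ring carbon beside the ring oxygen. C8 is the aldehyde carbon, and it carries the fluorobenzyl group. In the product the ring oxygen bridges C2 and C7.

The step drawn here, read from left to right, is a hetero-Diels-Alder reaction of a diene with a heterodienophile.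

Now I fix the geometry. The saddle point and the minima on both sides were optimised at B3LYP-D3(BJ)/def2-SVP in gas phase. At that saddle point the reacting atoms form a ring of six atoms, and the shape is exo. Every other level is a single point on those geometries.

Two questions stay open. How high is the barrier? How far does that number differ from level to level?

Here the level is B3LYP-D3(BJ)/def2-SVP in the gas phase, energies are told in electronic energy and a barrier is measured from the separated molecules, save where something else is named. The calculation gives a barrier of 10.9 kcal/mol at B3LYP-D3(BJ)/def2-SVP in the gas phase, in electronic energy, above the separated molecules. For the overall step I note a -3.0 kcal/mol reaction energy at B3LYP-D3(BJ)/def2-SVP in the gas phase, in electronic energy, between the separate, relaxed molecules of the two sides.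

I keep the structures and take B3LYP-D3(BJ)/def2-TZVP next. On them I get a barrier of 15.8 kcal/mol at B3LYP-D3(BJ)/def2-TZVP//B3LYP-D3(BJ)/def2-SVP in the gas phase, in electronic energy, above the separated molecules. Beside it stands a 3.1 kcal/mol reaction energy at B3LYP-D3(BJ)/def2-TZVP//B3LYP-D3(BJ)/def2-SVP in the gas phase, in electronic energy, between the separate, relaxed molecules of the two sides. Set against B3LYP-D3(BJ)/def2-SVP, B3LYP-D3(BJ)/def2-TZVP//B3LYP-D3(BJ)/def2-SVP raises the barrier, counted from the separated molecules, by 4.9 kcal/mol; both barriers are in electronic energy in the gas phase.

Now I turn to B3LYP/6-31G(d). The saddle point now comes out with a barrier of 20.1 kcal/mol at B3LYP/6-31G(d)//B3LYP-D3(BJ)/def2-SVP in the gas phase, in electronic energy, above the separated molecules. The overall step carries a 5.1 kcal/mol reaction energy at B3LYP/6-31G(d)//B3LYP-D3(BJ)/def2-SVP in the gas phase, in electronic energy, between the separate, relaxed molecules of the two sides. Set against B3LYP-D3(BJ)/def2-SVP, B3LYP/6-31G(d)//B3LYP-D3(BJ)/def2-SVP raises the barrier, counted from the separated molecules, by 9.2 kcal/mol; both barriers are in electronic energy in the gas phase.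

I move on to the two M06-2X levels, one basis set after the other. The computed value here is a barrier of 11.8 kcal/mol at M06-2X/6-31G(d)//B3LYP-D3(BJ)/def2-SVP in the gas phase, in electronic energy, above the separated molecules. With it I write down a -10.2 kcal/mol reaction energy at M06-2X/6-31G(d)//B3LYP-D3(BJ)/def2-SVP in the gas phase, in electronic energy, between the separate, relaxed molecules of the two sides. Set against B3LYP-D3(BJ)/def2-SVP, M06-2X/6-31G(d)//B3LYP-D3(BJ)/def2-SVP moves the barrier, counted from the separated molecules, by 0.9 kcal/mol: the two values count as about the same; both barriers are in electronic energy in the gas phase.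

The second basis set comes now. I read a barrier of 14.1 kcal/mol at M06-2X/6-311+G(d,p)//B3LYP-D3(BJ)/def2-SVP in the gas phase, in electronic energy, above the separated molecules. The step as a whole has a -6.2 kcal/mol reaction energy at M06-2X/6-311+G(d,p)//B3LYP-D3(BJ)/def2-SVP in the gas phase, in electronic energy, between the separate, relaxed molecules of the two sides. Set against B3LYP-D3(BJ)/def2-SVP, M06-2X/6-311+G(d,p)//B3LYP-D3(BJ)/def2-SVP raises the barrier, counted from the separated molecules, by 3.2 kcal/mol; both barriers are in electronic energy in the gas phase.

One level remains, ωB97X-D/def2-SVP. Its single point yields a barrier of 12.5 kcal/mol at ωB97X-D/def2-SVP//B3LYP-D3(BJ)/def2-SVP in the gas phase, in electronic energy, above the separated molecules. For the two sides I note a -7.3 kcal/mol reaction energy at ωB97X-D/def2-SVP//B3LYP-D3(BJ)/def2-SVP in the gas phase, in electronic energy, between the separate, relaxed molecules of the two sides. Set against B3LYP-D3(BJ)/def2-SVP, ωB97X-D/def2-SVP//B3LYP-D3(BJ)/def2-SVP raises the barrier, counted from the separated molecules, by 1.6 kcal/mol; both barriers are in electronic energy in the gas phase.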